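`CC1C[O:3][CH2:6]1`

What has to happen to the bonds? C6-H6a breaks and C6-H6b breaks, both at the same carbon, and H6a-H6b forms. The starting molecule is `CC1COC1`, with labels `CC1C[O:3][CH2:6]1`: a four-membered ring in which C6 sits next to the oxygen O3 and carries both hydrogens that leave. The products are `C[C@@H]1[C-:6]=[O+:3]C1` and `[H][H]`. As drawn, C6 ends with a formal negative charge and O3 with a formal positive one, and O3-C6 rises to a double bond. At the saddle point C6, H6a and H6b form a three-membered ring of reacting atoms; O3 stands outside that ring.

A sceptic wants to know what a barrier means before hearing one. From which point is it counted, in which kind of energy, and with which method were the structures found? Here barriers are counted from the minimum at the reactant end of the path; unless something else is named they are given in electronic energy, in the gas phase, at B3LYP-D3(BJ)/def2-SVP.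

How high is the climb at the level of the geometry itself? The optimised structures yield a barrier in electronic energy above the minimum at the reactant end of the path at B3LYP-D3(BJ)/def2-SVP in the gas phase that comes to 87.2 kcal/mol. And where does the path end? The step closes with a 75.2 kcal/mol reaction energy in electronic energy between the minima at the two ends of the path at B3LYP-D3(BJ)/def2-SVP in the gas phase.

One number at one level is one number. What do the same structures give when the energy is evaluated again elsewhere? The first single points to look at keep the basis set of the geometry. They return a barrier in electronic energy above the minimum at the reactant end of the path at B3LYP/def2-SVP//B3LYP-D3(BJ)/def2-SVP in the gas phase that comes to 87.7 kcal/mol. Set against the starting value, in electronic energy in the gas phase, the change from B3LYP-D3(BJ)/def2-SVP to B3LYP/def2-SVP//B3LYP-D3(BJ)/def2-SVP moves the barrier, counted from the minimum at the reactant end of the path, by 0.5 kcal/mol, which counts as about the same. For the two ends of the path the same single points show a 74.6 kcal/mol reaction energy in electronic energy between the minima at the two ends of the path at B3LYP/def2-SVP//B3LYP-D3(BJ)/def2-SVP in the gas phase.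

What does the remaining level say? Its single points produce a barrier in electronic energy above the minimum at the reactant end of the path at M06-2X/def2-TZVP//B3LYP-D3(BJ)/def2-SVP in the gas phase that comes to 93.6 kcal/mol, and for the ends of the path a 74.0 kcal/mol reaction energy in electronic energy between the minima at the two ends of the path at M06-2X/def2-TZVP//B3LYP-D3(BJ)/def2-SVP in the gas phase. How does this barrier stand against the one obtained with the geometry's own method? The answer: in electronic energy in the gas phase, the change from B3LYP-D3(BJ)/def2-SVP to M06-2X/def2-TZVP//B3LYP-D3(BJ)/def2-SVP raises the barrier, counted from the minimum at the reactant end of the path, by 6.5 kcal/mol.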